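`C[Si](C)(C)[N:8]=[N+:3]=[N-:2].C/[CH:6]=[CH:1]/C#N`

Bonds to start with. N8-C1 forms and N2-C6 forms. Those are the two new bonds. The azide `C[Si](C)(C)[N:8]=[N+:3]=[N-:2]` brings N8, N3 and N2 in a row, with the silyl group on N8. The alkene `C/[CH:6]=[CH:1]/C#N` brings C1 and C6, with the cyano group on C1 and a methyl group on C6. C1-C6 drops to a single bond, and so does N8-N3. Nothing is cut outright. The product `C[C@H:6]1[N:2]=[N:3][N:8]([Si](C)(C)C)[C@@H:1]1C#N` is a ring of five atoms, N8, N3, N2, C6 and C1.

Now the questions. How high is the saddle point? In which kind of energy do I quote it? From which zero do I count?

I fix a convention: the level is ωB97M-V/def2-TZVP//B3LYP-D3(BJ)/def2-SVP in the gas phase and the energies are given in electronic energy, unless something else is named; a barrier is counted from the separated molecules. For this cycloaddition I write down a barrier of 21.5 kcal/mol in electronic energy above the separated molecules at ωB97M-V/def2-TZVP//B3LYP-D3(BJ)/def2-SVP in the gas phase. That is my reference number.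

Next I walk through the kinds of energy, one at a time. With vibrations at their ground level included, I get a barrier of 22.8 kcal/mol in electronic energy with zero-point energy above the separated molecules at ωB97M-V/def2-TZVP//B3LYP-D3(BJ)/def2-SVP in the gas phase. The thermal terms come next, and the calculation has a barrier of 22.1 kcal/mol in enthalpy above the separated molecules at ωB97M-V/def2-TZVP//B3LYP-D3(BJ)/def2-SVP in the gas phase. The enthalpy of activation is the heat content of the transition state minus that of the starting point, thermal terms included. On the geometry level itself, going from electronic energy to enthalpy at B3LYP-D3(BJ)/def2-SVP in the gas phase moves the barrier, counted from the separated molecules, by 0.5 kcal/mol, which counts as about the same.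

Then free energy. The harmonic treatment yields a barrier of 36.5 kcal/mol in free energy (harmonic, 1 atm) above the separated molecules at ωB97M-V/def2-TZVP//B3LYP-D3(BJ)/def2-SVP in the gas phase. What do the soft vibrations do to that? Treated the other way, the same saddle point has a barrier of 36.7 kcal/mol in free energy (low modes after Grimme, 1 atm) above the separated molecules at ωB97M-V/def2-TZVP//B3LYP-D3(BJ)/def2-SVP in the gas phase. And the standard state? Changing it leaves me with a barrier of 34.8 kcal/mol in free energy (low modes after Grimme, 1 M) above the separated molecules at ωB97M-V/def2-TZVP//B3LYP-D3(BJ)/def2-SVP in the gas phase. For the size of the step away from the bare energy, going from electronic energy to free energy (low modes after Grimme, 1 M) at B3LYP-D3(BJ)/def2-SVP in the gas phase raises the barrier, counted from the separated molecules, by 13.3 kcal/mol.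

Same saddle point, several correct numbers. I keep each one tied to its label.

Now the zero. What does the climb look like once the azide and the alkene have already met? I find a barrier of 27.6 kcal/mol in electronic energy above the complex of the two partners at ωB97M-V/def2-TZVP//B3LYP-D3(BJ)/def2-SVP in the gas phase. In free energy, from that same complex, I note a barrier of 29.8 kcal/mol in free energy (low modes after Grimme, 1 atm) above the complex of the two partners at ωB97M-V/def2-TZVP//B3LYP-D3(BJ)/def2-SVP in the gas phase. How far apart do the two zeros lie on the geometry level? There, counted from the complex of the two partners the barrier in electronic energy at B3LYP-D3(BJ)/def2-SVP in the gas phase is 8.8 kcal/mol higher than counted from the separated molecules. One caution: in a basis of this size each partner borrows the other's basis functions once the two are close, which lowers the complex and the transition state by a few kcal/mol against the separated molecules (basis-set superposition).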